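Two small nitrogen-rich molecules meet in this case: a carbon bearing two amino groups and a doubly bonded imino nitrogen, and a chain of three nitrogens joined by single bonds. The whole change reads `N[C:5](N)=[NH:9].N[NH:4][NH2:1]>>N[CH:5](N)[NH2:9].[H]/[N:1]=[N:4]/N`. As drawn, H4-C5 forms and H1-N9 forms, while N4-H4 breaks and N1-H1 breaks, the reacting atoms closing a ring of six at the transition state. In the computed path, where the path begins and where it ends, the molecules lie side by side in one complex.

Atom by atom, the IAO charge, at B3LYP-D3(BJ)/def2-SVP, in e at the reactant end of the path, then at the transition state, then at the product end: H4 0.24, 0.16, 0.11; N4 -0.24, -0.11, -0.02; N1 -0.47, -0.51, -0.42; H1 0.23, 0.23, 0.24; N9 -0.57, -0.50, -0.57; C5 0.36, 0.27, 0.21. N4 is the middle nitrogen of the three-nitrogen chain, bonded to an amino group on one side and to N1 on the other, and it carries the hydrogen bound for carbon; among the named atoms N4 has become more positive by 0.13 e on the way to the transition state, more than any other. About half of the shift in charge on the named atoms is done by the transition state. Between the carbon-centred partner and the nitrogen chain as whole molecules, neither partner's net charge reaches 0.05 e at the transition state.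

The Wiberg bond orders (IAO basis, at B3LYP-D3(BJ)/def2-SVP) of the bonds that change, again at the reactant end of the path, the transition state and the product end: H4-C5 0.01, 0.31, 0.91; H1-N9 0.03, 0.71, 0.87; N4-H4 0.89, 0.60, 0.00; N1-H1 0.90, 0.22, 0.05; N4-N1 1.03, 1.29, 1.73; C5-N9 1.70, 1.21, 0.99. H1 is the hydrogen on the terminal nitrogen N1 of the chain, N9 is the imino nitrogen of the other partner, and H4 sits on the central chain nitrogen; among the bonds that form or break the one furthest along at the transition state is H1-N9, which forms, at 81% of its change in bond order; the one least far along is N4-H4, which breaks, at 32%. The Wiberg orders of an atom's own changing bonds, summed at the reactant end of the path, then at the transition state, then at the product end: N4 (N4-H4 and N4-N1): 1.92, 1.89, 1.73, with a value at the transition state that is neither its lowest nor its highest by as much as 0.10. For this double transfer of hydrogen from the nitrogen chain to the carbon-nitrogen double bond the calculation gives a barrier of 45.5 kcal/mol in electronic energy above the separated molecules at ωB97M-V/def2-TZVP//B3LYP-D3(BJ)/def2-SVP in the gas phase.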